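Start with what sits where in this drawing: `CC[CH2:6]\[CH:11]=[CH:5]/[CH:10]=[CH:9]\[CH:4]=[CH:3]\OC>>CC/[CH:6]=[CH:11]/[CH:5]=[CH:10]\[CH:9]=[CH:4]/[CH2:3]OC`. Now look at the two ends of the chain. C6 carries an ethyl group and the hydrogen H6. C3, at the other end, carries a methoxy group through its oxygen, and in the reactant it is one end of a double bond. Between them you can follow C11, C5, C10, C9 and C4. What has to change? The bond H6-C6 breaks and the bond H6-C3 forms. Along the chain, C6-C11, C5-C10 and C9-C4 rise to a double bond, while C11-C5, C10-C9 and C4-C3 drop to a single bond.

As drawn, from left to right, this step is a [1,7]-sigmatropic hydrogen shift.

How high should the climb be? The forecaster reasoned that the forming carbon-hydrogen bond would pay continuously for the breaking one, and that the delocalized electrons of the chain would help. It thought that the methoxy group on C3 would polarize that end and make the transfer somewhat easier than on an unsubstituted chain. The forecaster assumed that the ethyl group on C6 would weaken H6-C6 slightly.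

And how should the two ends of the step compare? The forecaster argued that the product would give up the conjugation of the oxygen lone pair with the chain. It reasoned that the product would gain an alkyl-substituted double bond at C6 and a more evenly substituted chain. The forecaster judged that these effects would roughly balance, and that the alkyl end would win slightly. It expected the step to run downhill.

You need one convention before any energy. Barriers are counted from the reactant at its lowest located minimum; unless something else is named they are given in electronic energy, in the gas phase, at ωB97M-V/def2-TZVP//B3LYP-D3(BJ)/def2-SVP.

So how high is the saddle point? The calculation gives a barrier of 31.8 kcal/mol in electronic energy above the reactant at its lowest located minimum at ωB97M-V/def2-TZVP//B3LYP-D3(BJ)/def2-SVP in the gas phase. The blind forecast of 23.0 kcal/mol for the barrier in electronic energy above the reactant at its lowest located minimum at ωB97M-V/def2-TZVP//B3LYP-D3(BJ)/def2-SVP in the gas phase came out 8.8 kcal/mol too low.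

Now keep the geometries and change the method. Keeping the structures of the saddle point and of the minima on both sides as B3LYP-D3(BJ)/def2-SVP gave them, the barrier in electronic energy above the reactant at its lowest located minimum in the gas phase is 26.2 kcal/mol at B3LYP-D3(BJ)/def2-SVP, 30.3 kcal/mol at M06-2X/6-311+G(d,p), 31.3 kcal/mol at M06-2X/def2-TZVP, 29.1 kcal/mol at ωB97X-D/6-311+G(d,p) and 31.8 kcal/mol at ωB97M-V/def2-TZVP.

How far does each method sit from the level that made the geometries? Take them one at a time. In electronic energy in the gas phase, the change from B3LYP-D3(BJ)/def2-SVP to M06-2X/6-311+G(d,p)//B3LYP-D3(BJ)/def2-SVP raises the barrier, counted from the reactant at its lowest located minimum, by 4.1 kcal/mol. Next, in electronic energy in the gas phase, the change from B3LYP-D3(BJ)/def2-SVP to M06-2X/def2-TZVP//B3LYP-D3(BJ)/def2-SVP raises the barrier, counted from the reactant at its lowest located minimum, by 5.1 kcal/mol. Finally, in electronic energy in the gas phase, the change from B3LYP-D3(BJ)/def2-SVP to ωB97X-D/6-311+G(d,p)//B3LYP-D3(BJ)/def2-SVP raises the barrier, counted from the reactant at its lowest located minimum, by 2.9 kcal/mol.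

What happens when you surround the molecule with a continuum? Going from the gas phase to a conductor-like polarizable continuum model of toluene at B3LYP-D3(BJ)/def2-SVP, in electronic energy, moves the barrier, counted from the reactant at its lowest located minimum, by 0.3 kcal/mol, which counts as about the same, and going from the gas phase to the SMD (solvation model based on density) continuum model of toluene at B3LYP-D3(BJ)/def2-SVP, in electronic energy, moves the barrier, counted from the reactant at its lowest located minimum, by 0.3 kcal/mol, which counts as about the same. The second medium comes next: going from the gas phase to a conductor-like polarizable continuum model of acetonitrile at B3LYP-D3(BJ)/def2-SVP, in electronic energy, moves the barrier, counted from the reactant at its lowest located minimum, by 0.5 kcal/mol, which counts as about the same, and going from the gas phase to the SMD (solvation model based on density) continuum model of acetonitrile at B3LYP-D3(BJ)/def2-SVP, in electronic energy, moves the barrier, counted from the reactant at its lowest located minimum, by 0.6 kcal/mol, which counts as about the same.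

Where does the step lead? The path ends with a 3.0 kcal/mol reaction energy in electronic energy between the minima at the two ends of the path at ωB97M-V/def2-TZVP//B3LYP-D3(BJ)/def2-SVP in the gas phase. The geometry's own method yields a 4.2 kcal/mol reaction energy in electronic energy between the minima at the two ends of the path at B3LYP-D3(BJ)/def2-SVP in the gas phase. The step also has a 5.5 kcal/mol reaction energy in electronic energy between the separate, relaxed molecules of the two sides at ωB97M-V/def2-TZVP//B3LYP-D3(BJ)/def2-SVP in the gas phase. The blind forecast of -3.0 kcal/mol for the reaction energy in electronic energy between the separate, relaxed molecules of the two sides at ωB97M-V/def2-TZVP//B3LYP-D3(BJ)/def2-SVP in the gas phase came out 8.5 kcal/mol too low.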